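Let us begin at the reacting atoms and see what each one carries. Here is the nitrile oxide, `Cl[C:1]#[N+:3][O-:2]`. What sits on C1? A chlorine atom, and its other neighbour is N3, joined to it by a triple bond. N3 bears a formal plus charge. O2, bonded to N3, bears a formal minus charge and carries no further group. Now the imine, `C/[N:9]=[CH:7]/CC(F)(F)F`. What sits on N9? A methyl group, and N9 is joined to C7 by a double bond. And on C7? One hydrogen and a methylene group. That methylene carries the trifluoromethyl group, with its three fluorine atoms, which puts this group on the carbon next to C7 and leaves C7 itself free of fluorine. On the right you find the product, `C[N:9]1[C:1](Cl)=[N:3][O:2][C@@H:7]1CC(F)(F)F`.

The step drawn here, read from left to right, is a 1,3-dipolar cycloaddition of a nitrile oxide to an imine.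

What has to change between the two sides? Take the new bonds. C1-N9 forms, joining the chlorine-bearing carbon of one partner to the methyl-bearing nitrogen of the other. O2-C7 forms as well, joining the oxygen to the carbon that holds the hydrogen and the methylene group. Those are the two bonds that form, and you can check them against the ring of the product: walk around it and you meet N9, C1, N3, O2 and C7, five atoms in all. What becomes of the old multiple bonds? N9-C7 drops to a single bond. C1-N3 is drawn triple on the left and double on the right. Does anything leave? No: every atom of both partners is still there in the product. The chlorine stays on C1, and the methyl group stays on N9. The formal charges on N3 and O2 are gone from the drawing on the right. C7 now carries O2, N9, its hydrogen and the methylene group, and the product is drawn with a defined configuration at this carbon. At the saddle point, the reacting atoms form a ring of five atoms.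

Counted from the complex of the two partners, the energies are electronic, at B3LYP-D3(BJ)/def2-SVP in the gas phase; how far a bond has come is measured by the share made of its change in Wiberg bond order from end to end of the path. 9.8 kcal/mol is the barrier, -43.3 kcal/mol the reaction energy. The saddle point in numbers: C1-N9 2.06 Å (bond order 0.29) and O2-C7 2.55 Å (bond order 0.13). 20%: so far, on the mean, the two forming bonds have come at the saddle point; over 35 steps of the class, computed alike, the median is 24%, and the middle eight tenths run from 20% to 27%: this step lies at the lower edge of that span, within a point of its end. Of these steps the half with a reaction energy of -33.2 kcal/mol or under has its saddle points at a median of 23%, the other half at 25%: in this class the bonds have come less far at the saddle points of the more downhill steps; this step is of the more downhill half. Its class beside two others computed alike, in the order of their median reaction energies; each gives that median and the median of how far the bonds have come at the saddle points: an allylboration of an aldehyde, 88 steps: -35.9 kcal/mol, 38%; this step's class, 35 steps: -33.2 kcal/mol, 24%; a retro-hetero-Diels-Alder loss of carbon dioxide from a 3,6-dihydro-2-pyranone to a diene, 494 steps: -0.4 kcal/mol, 53%. On a next step of this step's class allow for 4 points to either side of the class's median: eight of ten or more of its steps lie within that; less far the more downhill that next step is.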